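Two bonds have to be made, and we write them against the step as drawn, `CCC/[CH:6]=[N+:5]1\CCC(=O)[N-:8]1.C[CH:4]=[O:2]>>CCC[C@H:6]1[N:5]2CCC(=O)[N:8]2[O:2][C@H:4]1C`: C6-C4 forms and N8-O2 forms. Nothing is broken outright: C6-N5 drops to a single bond and C4-O2 drops to a single bond. On the left, C6 carries the propyl group and is double-bonded to N5, which bears the positive charge. N8 bears the negative charge and is bonded to N5 and to the carbonyl carbon of the same ring, a ring of five atoms as drawn. The other partner has a methyl group on C4, and C4 is double-bonded to O2. On the right, C6, C4, O2, N8 and N5 stand in a new ring, with the propyl group still on C6 and the methyl group still on C4.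

As drawn, from left to right, this step is a 1,3-dipolar cycloaddition of an azomethine imine to a carbonyl group. This way round is one of two ways in which these two partners could add; calculation alone does not settle which way such partners take in an experiment.

We have one set of geometries: the saddle point and the minima on both sides were optimised at B3LYP-D3(BJ)/def2-SVP, and every other level is a single point on those geometries. The saddle point has the endo shape, with the methyl group on C4 pointing to the side of N5. How high does that saddle point stand above the separated molecules? What does each other level do to the barrier? And where does the product side come out?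

We fix the convention now: here the level is B3LYP-D3(BJ)/def2-SVP in the gas phase, energies are told in electronic energy and a barrier is measured from the separated molecules, save where something else is named. Then we take one functional at a time, and within it one basis set after another. With the first functional and its first basis set, in electronic energy in the gas phase, the change from B3LYP-D3(BJ)/def2-SVP to M06-2X/6-31G(d)//B3LYP-D3(BJ)/def2-SVP raises the barrier, counted from the separated molecules, by 1.5 kcal/mol. With its second basis set, in electronic energy in the gas phase, the change from B3LYP-D3(BJ)/def2-SVP to M06-2X/def2-TZVP//B3LYP-D3(BJ)/def2-SVP raises the barrier, counted from the separated molecules, by 6.9 kcal/mol. The next functional comes with one basis set on our board: in electronic energy in the gas phase, the change from B3LYP-D3(BJ)/def2-SVP to PBE0-D3(BJ)/def2-SVP//B3LYP-D3(BJ)/def2-SVP lowers the barrier, counted from the separated molecules, by 2.4 kcal/mol. The last functional comes with two basis sets. With the first of them, in electronic energy in the gas phase, the change from B3LYP-D3(BJ)/def2-SVP to ωB97X-D/6-311+G(d,p)//B3LYP-D3(BJ)/def2-SVP raises the barrier, counted from the separated molecules, by 2.8 kcal/mol. With the second, in electronic energy in the gas phase, the change from B3LYP-D3(BJ)/def2-SVP to ωB97X-D/def2-TZVP//B3LYP-D3(BJ)/def2-SVP raises the barrier, counted from the separated molecules, by 5.1 kcal/mol.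

Those are the shifts; what are the barriers themselves, in the same order of levels? On the geometries optimised at B3LYP-D3(BJ)/def2-SVP, the saddle point's and those of the minima on both sides, the barrier in electronic energy above the separated molecules in the gas phase comes to 19.4 kcal/mol at B3LYP-D3(BJ)/def2-SVP, 20.9 kcal/mol at M06-2X/6-31G(d), 26.3 kcal/mol at M06-2X/def2-TZVP, 17.0 kcal/mol at PBE0-D3(BJ)/def2-SVP, 22.2 kcal/mol at ωB97X-D/6-311+G(d,p) and 24.5 kcal/mol at ωB97X-D/def2-TZVP.

Now the product side, and the same levels once more. What separates the relaxed molecules on the left from the relaxed product on the right? We write down a reaction energy of 11.3 kcal/mol in electronic energy between the separate, relaxed molecules of the two sides at B3LYP-D3(BJ)/def2-SVP in the gas phase. Beside it goes a reaction energy of 3.9 kcal/mol in electronic energy between the separate, relaxed molecules of the two sides at M06-2X/6-31G(d)//B3LYP-D3(BJ)/def2-SVP in the gas phase. Next on the board comes a reaction energy of 10.1 kcal/mol in electronic energy between the separate, relaxed molecules of the two sides at M06-2X/def2-TZVP//B3LYP-D3(BJ)/def2-SVP in the gas phase. Then the calculation has a reaction energy of 4.0 kcal/mol in electronic energy between the separate, relaxed molecules of the two sides at PBE0-D3(BJ)/def2-SVP//B3LYP-D3(BJ)/def2-SVP in the gas phase. After that we note a reaction energy of 10.4 kcal/mol in electronic energy between the separate, relaxed molecules of the two sides at ωB97X-D/6-311+G(d,p)//B3LYP-D3(BJ)/def2-SVP in the gas phase. Last on the board stands a reaction energy of 11.2 kcal/mol in electronic energy between the separate, relaxed molecules of the two sides at ωB97X-D/def2-TZVP//B3LYP-D3(BJ)/def2-SVP in the gas phase.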